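Start with me at the reactant end of the path, where no bond has begun to change, and read the step as drawn: `c1ccc([CH:8]=[N+:4]=[N-:2])cc1.C[C:7](C)=[S:5]>>C[C:7]1(C)[N:2]=[N:4][C@H:8](c2ccccc2)[S:5]1`. As drawn, from left to right, this step is a 1,3-dipolar cycloaddition of a diazo compound to a thiocarbonyl group.

What do you have on the left? Two separate molecules. The diazo compound is `[N-:2]=[N+:4]=[CH:8]c1ccccc1`, a chain of three atoms: N2, N4 and C8. N2 is the terminal nitrogen and carries the formal negative charge. N4 is the middle nitrogen and carries the formal positive charge. C8 is the carbon at the other end of the chain. What sits on C8? One hydrogen and a phenyl group.

The partner is `C[C:7](C)=[S:5]`. Its C7 carries two methyl groups and a double bond to S5, and S5 carries nothing else. The carbon of this thiocarbonyl group therefore bears two identical groups, and the sulfur stands at the end of the group.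

Which atoms meet? Read the labels across the arrow. The carbon end of the diazo compound goes to the sulfur: C8-S5 is a new bond. The nitrogen end goes to the thiocarbonyl carbon: N2-C7 is a new bond. Two bonds form, each reaching from one molecule to the other.

And the double bonds that were there on the left? C8-N4 drops to a single bond, and S5-C7 drops to a single bond. What about N2-N4? It stands as a double bond on both sides of the arrow as drawn. The formal charges of the diazo compound are gone on the right.

Where do you end up? At `C[C:7]1(C)[N:2]=[N:4][C@H:8](c2ccccc2)[S:5]1`, a ring that runs from S5 to C7, on to N2, N4 and C8, and back to S5. C7 keeps its two methyl groups and now has S5 and N2 as its other neighbours. C8 keeps its phenyl group and its hydrogen and now has S5 and N4 as its other neighbours, and the product is drawn with one configuration at that carbon.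

Between the two ends lies the saddle point, where the reacting atoms form a ring of five atoms. How far along the path does it lie?

Energies are electronic, at B3LYP-D3(BJ)/def2-SVP in the gas phase, counted from the complex of the two partners; how far a bond has come means the share made of its change in Wiberg bond order between the path's two ends. 8.8 kcal/mol is the barrier, -19.8 kcal/mol the reaction energy. The saddle point has C8-S5 at 2.51 Å (bond order 0.30) and N2-C7 at 2.17 Å (bond order 0.33). On the mean the two forming bonds have come 32% of their way at the saddle point; the 56 steps of its class computed alike show a median of 32%, eight of ten between 27% and 37%: this step lies inside that span. Of these steps the half with a reaction energy of -22.0 kcal/mol or under has its saddle points at a median of 28%, the other half at 36%: in this class the bonds have come less far at the saddle points of the more downhill steps; this step is of the less downhill half. Beside two other classes computed alike, from the most downhill on, each with its median reaction energy and the median of how far the bonds have come at its saddle points: an epoxidation of an alkene by a peracid (the Prilezhaev reaction), 177 steps: -53.6 kcal/mol, 27%; this step's class, 56 steps: -22.0 kcal/mol, 32%; a retro-hetero-Diels-Alder loss of carbon dioxide from a 3,6-dihydro-2-pyranone to a diene, 494 steps: -0.4 kcal/mol, 53%. On a next step of this step's class allow for 5 points to either side of the class's median: eight of ten or more of its steps lie within that; less far the more downhill that next step is. With the geometries unchanged, a better level, ωB97M-V/def2-TZVP, gives this step a reaction energy of -28.4 kcal/mol. At ωB97M-V/def2-TZVP the median reaction energy for this step's class would be about -30 kcal/mol in place of -22.0 kcal/mol.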